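`C=[C:7](C)[C:9](=[O:3])/[C:8](C)=N\O`

Look at three atoms: C7, C9 and C8. In the reactant `C=[C:7](C)[C:9](=[O:3])/[C:8](C)=N\O` the carbonyl carbon C9 stands between the other two. It is bonded to C7, the substituted carbon of the alkene, and to C8, the carbon of the oxime group, and it carries O3. At the transition state these three carbons are the reacting atoms, and they form a ring of three.

What has to happen for the products `[O+:3]#[C-:9]` and `C=[C:7](C)/[C:8](C)=N\O` to appear? C9-C7 breaks. C9-C8 breaks. C8-C7 forms, so the two carbons that flanked the carbonyl group end up joined directly, and C9 departs with O3 as carbon monoxide. That gives two bonds that break and one that forms, all around one small ring.

Now the open questions. How high is the barrier for pushing a carbonyl carbon out of a chain? Where on the path does the transition state lie? And do the two bonds to C9 give way in one motion, or one after the other?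

Two conventions, and then you can walk the path. On the bonding side, bond orders are Wiberg bond orders in the IAO basis and charges are IAO charges. On the energy side, energies are given in electronic energy at B3LYP-D3(BJ)/def2-SVP in the gas phase, unless something else is named, and a barrier is counted from the minimum at the reactant end of the path.

Start near the reactant end and look at all three sides of the triangle. What do the distances from C9 to its two neighbours look like there, and how close have C7 and C8 come? In the calculation, at 26% of the stretch of the path in which the bonds change the electronic energy at B3LYP-D3(BJ)/def2-SVP in the gas phase is 60.1 kcal/mol above the minimum at the reactant end of the path, with C8-C7 at 2.04 Å (bond order 0.20), C9-C8 at 1.44 Å (1.01), C9-C7 at 1.85 Å (0.63). Compare the two bonds to C9 in that snapshot for yourself.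

Where is the top? The computed path says that the transition state comes at 44% of the stretch of the path in which the bonds change. The height of that top is a barrier in electronic energy above the minimum at the reactant end of the path at B3LYP-D3(BJ)/def2-SVP in the gas phase that comes to 80.5 kcal/mol. A second treatment of the same geometries yields a barrier in electronic energy above the minimum at the reactant end of the path at ωB97M-V/def2-TZVP//B3LYP-D3(BJ)/def2-SVP in the gas phase that comes to 79.7 kcal/mol.

Next, the sequence. You have two bonds holding C9 in place, so ask which of them lets go when. Here along the path C9-C8 lags behind C9-C7. And how does the new bond stand against that same slow partner? You find that along the path C9-C8 lags behind C8-C7.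

Finally, go to the product end. What is there to look at? Check whether C7 and C8 now sit at the distance of an ordinary single bond, and how much contact C9 keeps with either of its former neighbours as the carbon monoxide moves off. There, at 99% of the stretch of the path in which the bonds change the electronic energy at B3LYP-D3(BJ)/def2-SVP in the gas phase is 27.4 kcal/mol above the minimum at the reactant end of the path, with C8-C7 at 1.50 Å (bond order 1.02), C9-C8 at 2.24 Å (0.11), C9-C7 at 2.65 Å (0.03).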